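Take the groups around the reacting atoms as you see them drawn. In `C/[N:3]=[N+:6](\C)[N-:8]C` you have a chain of three nitrogens, and every one of them carries a methyl group: N3 at one end, N6 in the middle, N8 at the other end. In `FC(F)(F)[C:5]#[CH:9]` you have a carbon-carbon triple bond between C5 and C9, with the trifluoromethyl group on C5 and a hydrogen on C9. Here is the whole step: `C/[N:3]=[N+:6](\C)[N-:8]C.FC(F)(F)[C:5]#[CH:9]>>C[N:3]1[N:6](C)[N:8](C)[C:5](C(F)(F)F)=[CH:9]1`. The step drawn here, read from left to right, is a 1,3-dipolar cycloaddition of an azimine to an alkyne.

What about the charges in the chain? As drawn, N6 carries a positive formal charge and N8 a negative one, while N3 carries none and is joined to N6 by a double bond. N6-N8 is drawn as a single bond, and it is drawn single on both sides of the arrow. Which atoms of the chain meet the alkyne? The two ends, N3 and N8. The middle nitrogen, N6, takes no new partner. And which alkyne carbon goes to which end? N3 bonds to the carbon that bears the hydrogen: the new bond N3-C9 forms. N8 bonds to the carbon that bears the trifluoromethyl group: the new bond N8-C5 forms. Two bonds form, then. In the same step N3-N6 drops to a single bond, and C9-C5 drops to a double bond. What is new in `CN1C=C(C(F)(F)F)N(C)N1C`? A ring of five atoms with three neighbouring nitrogens, each still bearing its methyl group, and no formal charge anywhere as drawn.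

Barriers from the separated molecules, in electronic energy, in the gas phase, on geometries optimised at B3LYP-D3(BJ)/def2-SVP. +4.9 kcal/mol: by so much this step's barrier moves from B3LYP-D3(BJ)/def2-SVP, 14.3 kcal/mol, to ωB97M-V/def2-TZVP, 19.2 kcal/mol. The class's own record, 255 steps computed alike: a median move of +6.0 kcal/mol, eight of ten from +3.8 kcal/mol to +7.3 kcal/mol: this step lies inside that span. Add the class's median to a barrier at B3LYP-D3(BJ)/def2-SVP: in eight of ten or more of these steps the sum lay within 2.2 kcal/mol of the barrier at ωB97M-V/def2-TZVP; on a next step of the class allow for as much. For this step too the sum came within the allowance: 20.3 kcal/mol, 1.1 kcal/mol from its barrier at ωB97M-V/def2-TZVP.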